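How high is the barrier of this step, `CS[c:5]1o[cH:3][cH:9][cH:1]1.c1cc(C[CH:7]=[O:6])co1>>CS[C@@:5]12O[C@@H:3]([CH:9]=[CH:1]1)[C@@H:7](Cc1ccoc1)[O:6]2`, and how much does the number depend on the level of theory?

Start with the bonds. C3-C7 and C5-O6 have to be made, and no bond in the drawing is broken outright. C3 and C5 are the ring carbons bonded to the ring oxygen of `CS[c:5]1[cH:1][cH:9][cH:3]o1`, while C7 and O6 are the carbonyl carbon and oxygen of `[O:6]=[CH:7]Cc1ccoc1`. Around the new bonds, C7-O6, C3-C9 and C1-C5 each drop to a single bond, and C9-C1 rises to a double bond. The step drawn here, read from left to right, is a hetero-Diels-Alder reaction of a diene with a heterodienophile. At the saddle point the reacting atoms form a ring of six atoms, and the shape is endo.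

The saddle point and the minima on both sides were optimised at B3LYP-D3(BJ)/def2-SVP, in gas phase. Each of the other levels here is a single point on those structures. What barrier does the geometry's own level give? What does each of the other levels give? On which side of zero does each reaction energy lie? And how far does each barrier stand from that of the geometry's own level?

To begin, here the level is B3LYP-D3(BJ)/def2-SVP in the gas phase, energies are told in electronic energy and a barrier is measured from the separated molecules, save where something else is named. The geometry's own level comes first, with a 16.5 kcal/mol barrier at B3LYP-D3(BJ)/def2-SVP in the gas phase, in electronic energy, above the separated molecules. Next stands a 17.4 kcal/mol barrier at M06-2X/6-31G(d)//B3LYP-D3(BJ)/def2-SVP in the gas phase, in electronic energy, above the separated molecules. Then comes a 16.5 kcal/mol barrier at PBE0-D3(BJ)/def2-TZVP//B3LYP-D3(BJ)/def2-SVP in the gas phase, in electronic energy, above the separated molecules. The last two levels share one functional, and the first of them gives a 19.9 kcal/mol barrier at ωB97X-D/6-311+G(d,p)//B3LYP-D3(BJ)/def2-SVP in the gas phase, in electronic energy, above the separated molecules. Its partner, with the other basis set, gives a 22.4 kcal/mol barrier at ωB97X-D/def2-TZVP//B3LYP-D3(BJ)/def2-SVP in the gas phase, in electronic energy, above the separated molecules.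

Now the other end of the path, in the same order of levels. The geometry's own level yields a 4.9 kcal/mol reaction energy at B3LYP-D3(BJ)/def2-SVP in the gas phase, in electronic energy, between the separate, relaxed molecules of the two sides. The next entry is a -2.3 kcal/mol reaction energy at M06-2X/6-31G(d)//B3LYP-D3(BJ)/def2-SVP in the gas phase, in electronic energy, between the separate, relaxed molecules of the two sides. After it stands a 0.7 kcal/mol reaction energy at PBE0-D3(BJ)/def2-TZVP//B3LYP-D3(BJ)/def2-SVP in the gas phase, in electronic energy, between the separate, relaxed molecules of the two sides. The pair that shares a functional brings a 2.9 kcal/mol reaction energy at ωB97X-D/6-311+G(d,p)//B3LYP-D3(BJ)/def2-SVP in the gas phase, in electronic energy, between the separate, relaxed molecules of the two sides, and then a 5.0 kcal/mol reaction energy at ωB97X-D/def2-TZVP//B3LYP-D3(BJ)/def2-SVP in the gas phase, in electronic energy, between the separate, relaxed molecules of the two sides.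

That leaves the distance of each barrier from the geometry's own level, again in the same order. Beginning with the first of the other levels, with B3LYP-D3(BJ)/def2-SVP as the reference, M06-2X/6-31G(d)//B3LYP-D3(BJ)/def2-SVP moves the barrier, counted from the separated molecules, by no more than 0.9 kcal/mol, in electronic energy in the gas phase: the two values count as about the same. Next in line, from B3LYP-D3(BJ)/def2-SVP to PBE0-D3(BJ)/def2-TZVP//B3LYP-D3(BJ)/def2-SVP the barrier, counted from the separated molecules, moves by 0.0 kcal/mol: the two values count as about the same; both barriers are in electronic energy in the gas phase. Turning to the final pair, with B3LYP-D3(BJ)/def2-SVP as the reference, ωB97X-D/6-311+G(d,p)//B3LYP-D3(BJ)/def2-SVP gives a barrier, counted from the separated molecules, that is 3.4 kcal/mol higher, in electronic energy in the gas phase. And for the last level, with B3LYP-D3(BJ)/def2-SVP as the reference, ωB97X-D/def2-TZVP//B3LYP-D3(BJ)/def2-SVP gives a barrier, counted from the separated molecules, that is 5.9 kcal/mol higher, in electronic energy in the gas phase.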